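`[CH:7]#[N+:5][CH2-:8].FC[C:1]#[CH:3]>>FC[C:1]1=[CH:3][CH2:8][N:5]=[CH:7]1`

`[CH:7]#[N+:5][CH2-:8].COC(=O)CC[C:1]#[CH:3]>>COC(=O)CC[C:1]1=[CH:3][CH2:8][N:5]=[CH:7]1`

The two reactions drawn here belong to one class: read from left to right, each is a 1,3-dipolar cycloaddition of a nitrile ylide to an alkyne.

The single change between the two structures lies in the alkyne: the fluoro member has a fluorine atom where the (methoxycarbonyl)methyl member has a (methoxycarbonyl)methyl group. This group stands on the methylene carbon bonded to C1. It is thus attached to a carbon next to a reacting atom, and it is itself in neither new bond. The nitrile ylide is the same in both members: C7, a terminal carbon with one hydrogen, is triply bonded to N5, which bears a formal positive charge, and N5 is singly bonded to C8, a methylene carbon with a formal negative charge. In each alkyne, C3 is the terminal carbon with one hydrogen, and C1 is the carbon that carries the methylene carbon. Two bonds form in each member, C7-C1 and C8-C3, and none breaks. C1-C3, triple in the alkyne, stands as a double bond in the product, and the carbon-nitrogen triple bond of the ylide also stands as a double bond there. Each product is a five-membered ring of four carbons and one nitrogen, and the changed group stays on its methylene carbon outside the ring.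

Which barrier is the lower is said only for gaps over 1.0 kcal/mol; both levels use one set of geometries, optimised at B3LYP-D3(BJ)/def2-SVP; the numbers compared are electronic energies in the gas phase; either member's barrier starts from the separated molecules. For the fluoro member the barrier at B3LYP-D3(BJ)/def2-SVP is 3.2 kcal/mol, for the (methoxycarbonyl)methyl member it is 6.3 kcal/mol: the fluoro member has the lower barrier, by 3.1 kcal/mol. At B3LYP-D3(BJ)/def2-TZVP, the fluoro member has a barrier of 4.4 kcal/mol and the (methoxycarbonyl)methyl member one of 8.3 kcal/mol; the fluoro member's is the lower by 3.9 kcal/mol. The fluoro member's barrier moves by +1.2 kcal/mol from B3LYP-D3(BJ)/def2-SVP to B3LYP-D3(BJ)/def2-TZVP, the (methoxycarbonyl)methyl member's by +2.0 kcal/mol: the gap (the (methoxycarbonyl)methyl member's barrier less the fluoro member's) goes from +3.1 kcal/mol to +3.9 kcal/mol and so moves by 0.8 kcal/mol. For the 136 pairs counted in this class, which 153 reactions make up, a gap moves by 0.3 kcal/mol in the median where a barrier moves by 1.6 kcal/mol (sizes alone), and by 0.6 kcal/mol or less in eight pairs of ten; the order that is called at B3LYP-D3(BJ)/def2-SVP, in 99 pairs, stands at B3LYP-D3(BJ)/def2-TZVP in 87, is turned round in none and is too close to call in 12; this pair is one of those counted. If a further pair of this class is in question, carry the gap over from B3LYP-D3(BJ)/def2-SVP to B3LYP-D3(BJ)/def2-TZVP unchanged and allow 0.6 kcal/mol, which covers eight cases of ten; the barriers themselves move at least twice as far: 1.6 kcal/mol in the median against 0.3 kcal/mol; none of these numbers says how accurate either level is. With 0.8 kcal/mol, the move of this pair's gap lies beyond the allowance of 0.6 kcal/mol; and the order stands: the lower barrier is the fluoro member's at B3LYP-D3(BJ)/def2-SVP and at B3LYP-D3(BJ)/def2-TZVP.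

How often such an estimate holds was counted on some computed cases of the class; for further cases it may hold less often.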